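`FC(F)(F)c1ccc(-c2cc[n:3]cc2)cc1.[CH2:6]1[O:2][O:7]1`

Which bonds change in this step, between which atoms, and what barrier does the calculation give for it? N3 is the ring nitrogen of a six-membered pyridine ring: its two neighbours are ring carbons, each carrying a hydrogen, and N3 itself bears no substituent. The ring carbon opposite N3 is joined by a single bond to a phenyl ring, and the phenyl carbon opposite that link carries the trifluoromethyl group. The other molecule is a three-membered ring made up of O2, O7 and C6, in which C6 is a methylene carbon with two hydrogens. The reaction as drawn is `FC(F)(F)c1ccc(-c2cc[n:3]cc2)cc1.[CH2:6]1[O:2][O:7]1>>FC(F)(F)c1ccc(-c2cc[n+:3]([O-:2])cc2)cc1.[CH2:6]=[O:7]`. As drawn, from left to right, this step is an oxidation of a pyridine at nitrogen to its N-oxide by a dioxirane. O2 and O7 are each bonded to the other and to C6, and the labels mark O2 as the oxygen that ends on N3. N3-O2 is the one new bond between the two molecules. Two bonds break, O2-O7 and O2-C6, and the three-membered ring opens. O7-C6 rises to a double bond. In the product N3 carries a formal positive charge, and O2, now bonded to N3 alone, carries a formal negative charge; C6 and O7 leave as formaldehyde. Electronic energies in the gas phase, barriers from the separated molecules; both levels on geometries from B3LYP-D3(BJ)/def2-SVP. 24.7 kcal/mol at M06-2X/def2-TZVP, 21.3 kcal/mol at ωB97M-V/def2-TZVP: this step's barrier moves by -3.4 kcal/mol between the two. In its class the 33 steps computed alike have a median move of -3.4 kcal/mol; between -3.6 kcal/mol and -3.2 kcal/mol fall eight of ten moves: this step lies inside that span. Take what M06-2X/def2-TZVP gives for the barrier of a next step computed alike, add the class's median, and the result estimates the ωB97M-V/def2-TZVP barrier within an allowance of 0.2 kcal/mol: for eight of ten or more of the counted steps the allowance was enough. With no median added, this step's two barriers, 24.7 kcal/mol and 21.3 kcal/mol, are 3.4 kcal/mol apart; the class's median added gives a sum of 21.3 kcal/mol, 0.0 kcal/mol away: within the allowance. None of the 33 steps counted is this step.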